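Which bonds are made and which are lost, and between which atoms, in the step `[CH2:5]=[S+:7][O-:1].C[C:8](C)=[CH:2]C(F)(F)F>>C[C:8]1(C)[CH2:5][S:7][O:1][C@@H:2]1C(F)(F)F`? The ring of atoms in which the bonds change has five members: C5, S7 and O1 belong to the sulfine `[CH2:5]=[S+:7][O-:1]`, C8 and C2 belong to the alkene `C[C:8](C)=[CH:2]C(F)(F)F`, and the ring stands closed in the product `C[C:8]1(C)[CH2:5][S:7][O:1][C@@H:2]1C(F)(F)F`. The step drawn here, read from left to right, is a 1,3-dipolar cycloaddition of a sulfine (a thiocarbonyl oxide) to an alkene. In the sulfine, C5 is a methylene end doubly bonded to S7, which bears the formal positive charge, and O1 bears the formal negative charge. In the alkene, C8 and C2 share the double bond; C8 carries two methyl groups, and C2 carries one hydrogen and the trifluoromethyl group. The product is a single neutral molecule, a saturated five-membered ring in which S7 and O1 are neighbouring ring atoms, and it has no formal charges. Two bonds form: C5-C8 joins the methylene end of the sulfine to the carbon with the two methyl groups, and O1-C2 joins the oxygen to the carbon with the trifluoromethyl group. C5-S7 drops to a single bond, and C8-C2 drops to a single bond. As drawn, no link between two atoms is lost. C2 becomes a stereocentre, drawn in one configuration. The geometries, the harmonic frequencies and the energies all come from one level, B3LYP-D3(BJ)/def2-SVP in the gas phase; in this class two molecules become one; each reaction energy is the difference between the separate, relaxed molecules of the two sides: what the product side has, less what the reactant side has. This step has an electronic reaction energy of -43.3 kcal/mol; with zero-point energy it stands at -38.1 kcal/mol: a correction of +5.2 kcal/mol. Zero-point energy is what vibrations hold even at absolute zero; two molecules end as one, so free motion has turned into further vibrations, and the product side holds more zero-point energy. Whatever the class, over 22,029 computed steps in which two molecules become one, the largest with 28 non-hydrogen atoms, the correction has a median of +4.5 kcal/mol, and four in five lie between +3.4 kcal/mol and +5.6 kcal/mol; so a step of no known class is estimated by its electronic reaction energy plus 4.5 kcal/mol, with 1.1 kcal/mol as the margin. That count is mostly of cycloadditions, though, and a whole class of any kind can lie outside its margin. Set apart as this class, 512 counted steps show a median correction of +4.7 kcal/mol, with +4.3 kcal/mol to +5.1 kcal/mol for four in five; this step lies over that range. The class's rule gives a further step's reaction energy with zero-point energy as its electronic reaction energy plus 4.7 kcal/mol, give or take 0.4 kcal/mol, that range's farthest reach from its median; the two margins come from how far the corrections scatter; the error of the level itself is in neither. On this step the coarser rule gives -38.8 kcal/mol against -38.1 kcal/mol computed: 0.7 kcal/mol apart, inside the coarser rule's margin of 1.1 kcal/mol. With the class known, -43.3 kcal/mol plus 4.7 kcal/mol comes to -38.6 kcal/mol, which leaves 0.5 kcal/mol to the computed -38.1 kcal/mol, outside the class's margin of 0.4 kcal/mol; of the two the class's rule lands nearer. A basis as small as def2-SVP describes oxidised sulfur poorly. With the geometries unchanged, a better level, ωB97M-V/def2-TZVP, gives this step an electronic reaction energy of -33.4 kcal/mol.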